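Methyl member: `CCC[C:5]#[N+:8][S-:7].C[C:6](C)=[CH2:2]>>CCC[C:5]1=[N:8][S:7][C:6](C)(C)[CH2:2]1`

Methylthio member: `CCC[C:5]#[N+:8][S-:7].CS[C:6](C)=[CH2:2]>>CCC[C:5]1=[N:8][S:7][C@@:6](C)(SC)[CH2:2]1`

Read from left to right, both reactions drawn here are of one class: each is a 1,3-dipolar cycloaddition of a nitrile sulfide to an alkene.

One group is swapped between the two structures: on C6 of the alkene, the methyl member has a methyl group where the methylthio member has a methylthio group, attached through its sulfur. That group sits directly on a reacting atom. The other substituent on C6 is a methyl group in both members. The nitrile sulfide is the same molecule in both: a propyl chain on C5, C5 triple-bonded to N8, which carries the positive charge, and S7 on N8 with the negative charge. The alkene has a terminal methylene carbon, C2, double-bonded to C6. In both members two bonds form: C5-C2 and S7-C6. No bond breaks. C5-N8 drops to a double bond, and C2-C6 drops to a single bond. The drawn products carry no formal charges. Each product is a five-membered ring running C5, N8, S7, C6, C2, with the propyl chain on C5. The methyl member's product has two methyl groups on C6. The methylthio member's product has a methyl group and a methylthio group there; C6 in it is a stereocentre, drawn as one configuration.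

The kind of energy and the level stay the same throughout: electronic energy, at B3LYP-D3(BJ)/def2-SVP; for either member a barrier is the height above the separated molecules; no structure is optimised anew in the solvent model: the geometries are the gas-phase ones; which barrier is the lower is said only for gaps over 1.0 kcal/mol.

The methyl member's barrier stands at 6.0 kcal/mol and the methylthio member's at 2.1 kcal/mol in the gas phase: the two lie 3.9 kcal/mol apart, and the methylthio member has the lower barrier.

In a conductor-like polarizable continuum model of acetonitrile, the methyl member has a barrier of 8.8 kcal/mol and the methylthio member one of 5.2 kcal/mol; between the two lies a gap of 3.6 kcal/mol, the methylthio member being the lower.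

The change from the gas phase to the conductor-like model of acetonitrile moves the methyl member's barrier by +2.8 kcal/mol and the methylthio member's by +3.1 kcal/mol; the gap between the two, counted as the methylthio member's barrier less the methyl member's, changes from -3.9 kcal/mol to -3.6 kcal/mol, by 0.3 kcal/mol.

Across 522 counted pairs of 364 reactions in this class, 2.9 kcal/mol is the median size of a barrier's move and 0.6 kcal/mol that of a gap's; eight of ten gaps move by 1.2 kcal/mol or less; of the 284 pairs whose gap is called in the gas phase, the order in the conductor-like model of acetonitrile is the same in 235, the reverse in 1 and too close to call in 48; the count takes in this pair too.

If a further pair of this class is in question, take the gap in the gas phase as the estimate of the gap in the conductor-like model of acetonitrile, usually to within 1.2 kcal/mol; against a gap's 0.6 kcal/mol, a barrier's own median move is 2.9 kcal/mol: twice as much or more; none of these numbers says how accurate the continuum model is.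

Worked on this pair: a move of 0.3 kcal/mol, within the allowance of 1.2 kcal/mol; the order of the two holds, with the methylthio member the lower in the gas phase as in the conductor-like model of acetonitrile.

How often such an estimate holds was counted on some computed cases of the class; for further cases it may hold less often.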